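`C=[C:5]([CH:1]=O)/[C:6](N)=[CH:4]\C`

The bond to be made is C1-C4 and the bond to be broken is C5-C1, in the reaction `C=[C:5]([CH:1]=O)/[C:6](N)=[CH:4]\C>>C=[C:5]=[C:6](N)[CH:4](C)[CH:1]=O`. A class means here the same pattern of bonds that form, break or change their order, between the same elements; its members are steps of two public data sets, computed anew.

What is the starting molecule? It is an open carbon chain with two carbon-carbon double bonds and a formyl group. C5 carries a methylene end, joined to it by a double bond, as well as the formyl carbon C1 and a single bond to C6. C6 carries an amino group and a double bond to C4. C4 carries one hydrogen and a methyl group. C1 carries one hydrogen and a double bond to oxygen.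

Which atoms take part? Four carbons do: C1, C4, C5 and C6. The methylene end, the amino group, the methyl group and the formyl oxygen sit at these atoms, and none of their bonds is among those that change.

What happens to the formyl group? Its carbon C1 leaves C5 and attaches to the neighbouring carbon of C6, which is C4. The formyl group keeps its hydrogen and its oxygen.

What happens to the bonds of C6? C6-C4 drops to a single bond. C6-C5 rises to a double bond.

What does the saddle point contain? There the reacting atoms C1, C4, C5 and C6 form a ring of four atoms.

What is new in the product? It is an allene: C5 stands between two double bonds, one to the methylene end and one to C6, and C6 still bears the amino group. C4 now bears a hydrogen, the methyl group and the formyl group.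

Barriers from the minimum at the reactant end of the path, in electronic energy, in the gas phase, on geometries optimised at B3LYP-D3(BJ)/def2-SVP. The barrier of this step: 55.2 kcal/mol at B3LYP/def2-SVP; 55.6 kcal/mol at B3LYP-D3(BJ)/def2-SVP; the move, +0.4 kcal/mol. That move has a median of -0.4 kcal/mol in its class (808 steps computed alike) and runs from -1.4 kcal/mol to +0.4 kcal/mol in eight of ten: this step lies at the upper edge of that span. Between B3LYP/def2-SVP and B3LYP-D3(BJ)/def2-SVP the class's median move is small, -0.4 kcal/mol: on a next step of this class computed alike it is the allowance that counts: 1.0 kcal/mol around the barrier at B3LYP/def2-SVP with the median added, as in eight of ten or more of these steps. On this step itself 55.2 kcal/mol with the median added gives 54.8 kcal/mol, 0.8 kcal/mol from the 55.6 kcal/mol at B3LYP-D3(BJ)/def2-SVP: within that allowance; taken as it is, the barrier at B3LYP/def2-SVP misses that at B3LYP-D3(BJ)/def2-SVP by 0.4 kcal/mol; this step is one of the 808 steps counted.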